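I start with what the forecaster had. It saw the structures, the bonds that change, the level, the medium and what was asked. It saw no number of the calculation. I take the same drawing: `c1ncc(cc1Cl)/N=N/c1c(-c2ccc(F)cc2)n[nH][c:3]1[O-:4].[CH3:7][Cl:2]>>c1(/N=N/c2[c:3]([nH]nc2-c2ccc(F)cc2)[O:4][CH3:7])cncc(Cl)c1.[Cl-:2]`.

I read it off. The substrate has O4 bonded to C3, and O4 carries the negative charge. The ring that holds C3 also bears a fluorophenyl group and an azo group. The azo group links that ring to a chlorinated pyridine ring. C7 is the methyl carbon of the chloromethane, and it is bonded to Cl2. O4-C7 forms. C7-Cl2 breaks. In the product O4 is bonded to both C3 and C7, and Cl2 stands alone as chloride.

The step is an SN2 attack on an alkyl halide by an aryloxide.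

Now the forecaster's line of thought. The forecaster reasoned that the charge on O4 would spread through C3 into the ring and onto the azo group. The forecaster judged the oxygen to be a soft, weakly basic nucleophile. The forecaster expected methylation to gain little energy. The forecaster reasoned that a bare chloride would have nothing around it for stabilization. The forecaster concluded that such a weak driving force would put the transition state above the separated reactants in electronic energy. The forecaster argued that joining two species into one would add a further cost in free energy.

On the geometry, the forecaster pictured a stretched C7-Cl2 in the transition state. The forecaster expected O4-C7 to stand above its product length there. The forecaster reasoned that the delocalized anion would need more bond formation to deliver enough charge.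

Now the calculation. The source of both geometries and energies is a neural network potential, OrbMol v2. The scale is gas-phase free energy (1 atm, 298 K, low modes treated after Grimme), from the separate molecules, unless noted.

I commit to the energies first. The step as drawn carries a reaction energy of 25.8 kcal/mol between the separate, relaxed molecules of both sides. At this level the step is uphill, and so less favorable than the forecaster's guess of a weak driving force. To get over the top, the reactants face a 28.2 kcal/mol barrier. The blind forecast of 24.0 kcal/mol for the barrier lay 4.2 kcal/mol too low. The barrier comes from one starting conformer.

I turn to the saddle point itself. Its geometry has an angle O4-C7-Cl2 of 178° in the transition state. The charges and the Wiberg bond orders are from GFN2-xTB. The substrate has given up charge at the transition state, and the chloromethane has taken up charge at the transition state.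

Next I look at the bonds. The computed structure has a bond order of 0.47 for O4-C7 in the transition state and a bond order of 0.39 for C7-Cl2. Beside them stands a bond order of 1.34 for O4-C3.

Now the distances, one bond at a time. For the new bond I set O4-C7 at 1.47 Å at the path's product end beside O4-C7 of length 1.86 Å in the transition structure. The guess of 1.94 Å for O4-C7 turned out 0.08 Å too long.

C7-Cl2 is what remains. The calculation gives C7-Cl2 measuring 1.80 Å at the path's start and C7-Cl2 at 2.39 Å at the saddle point. The guess of 2.21 Å for C7-Cl2 ended up 0.18 Å too short. The potential approximates ωB97M-V/def2-TZVPD.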